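Notes on a pair: `O[CH:12](O)[CH2:14][C:4]1=[N+:5]([CH2-:10])C1>>O[CH:12](O)[CH2:10][N:5]1C[C:4]1=[CH2:14]` is the first reaction, `N[C:2](=[CH2:15])[C:6]1(N)C[CH:9]1[CH3:7]>>N/[C:2]([CH3:15])=[C:6](/N)C[CH:9]=[CH2:7]` is the second reaction.

Which has the higher barrier, the carbon shift on the charged three-membered ring or the hydrogen shift that opens the cyclopropane, and how does the gap between them differ from electronic energy to free energy?

Start with the first reaction. The left molecule is `O[CH:12](O)[CH2:14][C:4]1=[N+:5]([CH2-:10])C1`. Its core is a three-membered ring of C4, N5 and one unlabelled methylene carbon. N5 carries a formal plus charge and a double bond to C4 inside the ring. Outside the ring N5 holds C10, a methylene end with a formal minus charge. C4 holds the side chain: C14, a methylene, and then C12, a carbon with one hydrogen and two hydroxyl groups. Reading along the atoms, C14 and C10 are the two ends of a short chain, C14 to C4 to N5 to C10, and C12 hangs on the C14 end.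

The right molecule is `O[CH:12](O)[CH2:10][N:5]1C[C:4]1=[CH2:14]`. C12 now hangs on the other end of that chain. C12-C10 forms and C12-C14 breaks. The two hydroxyl groups and the hydrogen on C12 keep their bonds and travel with it. C4-C14 rises to a double bond, and C14 ends as a terminal methylene outside the ring. The double bond that lay inside the ring on the left is a single bond on the right. The ring itself stays closed, with the same three atoms. Both formal charges are gone: N5 is a neutral ring nitrogen carrying a chain, and C10 is a plain methylene in that chain, between N5 and C12. New at the end are a double bond leaving the three-membered ring and a side chain on nitrogen in place of the side chain on carbon. No hydrogen changes its partner in this drawing: the bonds to hydrogen number nine on the left and nine on the right.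

Now the second reaction. The left molecule is `N[C:2](=[CH2:15])[C:6]1(N)C[CH:9]1[CH3:7]`. Here the ring is a cyclopropane: C6, C9 and one unlabelled methylene carbon. C6 carries an amino group and C2. C2 carries another amino group and a double bond to C15, a terminal methylene. C9 carries one hydrogen and C7, a methyl group, and H7 is one of the three hydrogens on C7. This molecule bears no formal charge.

The right molecule is `N/[C:2]([CH3:15])=[C:6](/N)C[CH:9]=[CH2:7]`, an open chain. C6-C9 breaks and the cyclopropane is gone. The unlabelled methylene stays bonded to both C6 and C9 and now links them. C7-H7 breaks and C15-H7 forms. C15 ends as a methyl group on C2, and C7 ends as a terminal methylene. C9-C7 rises to a double bond. C6-C2 rises to a double bond too. C15-C2 drops to a single bond. Both amino groups stay where they are, on C2 and C6. At the transition state the reacting atoms form a ring of six atoms: C15, C2, C6, C9, C7 and H7. New at the end are two double bonds in new places and a methyl group where a methylene stood, and the ring has gone. The bonds to hydrogen number twelve on the left and twelve on the right, with one of them a new bond.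

Side by side, then. Both arrows turn one molecule into one molecule. Both molecules have eight heavy atoms, both left sides hold a three-membered ring, and both right sides hold a terminal methylene. The ring stays closed in the first reaction and opens in the second. The first reaction moves a carbon with its hydroxyl groups, the second a single hydrogen. Counted off the drawings, the first reaction has one bond forming and one breaking, the second one forming and two breaking. In the first reaction both of these are carbon-carbon bonds. In the second the bond that forms and one that breaks are bonds to hydrogen, and the other that breaks is a carbon-carbon bond of the ring. The first reaction starts with formal charges and has oxygen on one carbon and nitrogen in the ring. The second is neutral at both ends and has its two nitrogens outside the ring.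

Set side by side at the atoms of the changing bonds, one or more of the bonds that form or break in the second reaction end at a hydrogen atom, in the first reaction none does; both start from one molecule and end as one; the two are paired because their electronic barriers lie within 5.0 kcal/mol, their heavy atoms within three, they share no molecule and are not of one class.

Both drawings are single steps, with the molecule on the left as the start.

The level is ωB97M-V/def2-TZVP on geometries from B3LYP-D3(BJ)/def2-SVP in the gas phase throughout; each barrier is counted from the minimum at the reactant end of the path.

A frequency calculation at B3LYP-D3(BJ)/def2-SVP gives the zero-point and thermal terms; the temperature is 298.15 K.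

The first reaction's barrier in kcal/mol: electronic energy 58.0; with zero-point energy 56.3; enthalpy 56.1; free energy (harmonic, 1 atm) 56.7; free energy (low modes after Grimme, 1 M) 56.5.

The second reaction's barrier in kcal/mol: electronic energy 55.5; with zero-point energy 51.5; enthalpy 51.2; free energy (harmonic, 1 atm) 52.3; free energy (low modes after Grimme, 1 M) 51.9.

Each arrow has a single molecule on its left.

A move of the standard state from 1 atm to 1 M changes neither free-energy barrier: one species goes in and one saddle point comes out in each reaction.

Apart from the standard state, the last step moves the first reaction's barrier by about -0.2 and the second's by about -0.3 kcal/mol: the low modes' treatment after Grimme.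

The first reaction's barrier is the higher in both: by 2.5 kcal/mol in electronic energy and by 4.6 kcal/mol in free energy (low modes after Grimme, 1 M), a gap wider by 2.1 kcal/mol.

Zero-point energy gives +2.3, the step to enthalpy +0.1, the step to free energy -0.5 and the last step +0.2 kcal/mol to the first reaction's barrier less the second's: in sum +2.1 kcal/mol, from +2.5 kcal/mol in electronic energy to +4.6 kcal/mol in free energy (low modes after Grimme, 1 M); a plus raises the first reaction's barrier against the second's.

Of the four steps zero-point energy moves the gap most; in 74 of every 100 pairs of this kind (a hydrogen at the changing bonds in one reaction alone; both from one molecule to one) drawn as this one is, computed alike, in which one step leads at all, the same step leads.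

With zero-point energy the second reaction's barrier changes by -4.0 and the first reaction's by -1.7 kcal/mol: the lower step, by 2.3 kcal/mol, is the second reaction's.

C7-H7 sits in the methyl group that hangs on ring carbon C9 of the second reaction's cyclopropane.

Above 2,500 cm-1 the first reaction has nine modes in the reactant and nine at the saddle point, the second twelve and eleven; in both the first count equals the number of bonds to hydrogen atoms; in the second reaction one bond to hydrogen breaks, C7-H7, and one such mode is missing at the saddle point; in the first reaction none breaks and none is missing.

Counting off the drawings, the second reaction has four hydrogens on its two amino nitrogens and the first reaction two on its hydroxyl oxygens.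

The first reaction's zero-point step has +0.6 from the modes above 2,500 cm-1 and -2.3 kcal/mol from all other modes together, the second's -4.4 and +0.4 kcal/mol: the part of the modes above 2,500 cm-1 is the lower in the second reaction, by 5.0 kcal/mol.

H7 passes from C7 to C15 in the second reaction as drawn, and as in 79 of 100 pairs of this kind, the reaction with a hydrogen among the atoms whose bonds form or break has the lower zero-point step; this share is counted over all pairs of the kind, and asks only which zero-point step is the lower.

The modes above 2,500 cm-1 are the stretches of the bonds to hydrogen; in the second reaction the hydrogen whose bond breaks has no such stretch at the saddle point, and that stretch's zero-point energy comes off the barrier; all other modes together take back 2.7 kcal/mol of the 5.0 kcal/mol that the modes above 2,500 cm-1 put between the two zero-point steps.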